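The problem as it is set concerns the step `[H]/[N:2]=[C:1](\C)NC(C)(C)[C:4](=O)[CH3:7]>>CC1(C)N[C:1](C)([CH3:7])[NH:2][C:4]1=O`, in which an open chain with an imine-type nitrogen and a methyl ketone gives a five-membered ring. How high is the barrier, and what are the lengths of C1-C7, N2-C4 and C7-C4 at the transition state? The convention is this: unless something else is named, an energy here is an electronic energy at B3LYP-D3/TZVP in the gas phase, and a barrier is counted from the reactant as the data set optimised it on its own. Bond orders and charges are ours, at B3LYP-D3(BJ)/def2-SVP on the geometries of the RGD1 data set; the energies are that set's own, at B3LYP-D3/TZVP; the set assigned the saddle point to this reaction with a trained classifier, and it reports no path followed from it at a DFT level.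

The solution begins with the drawn structures. In the reactant `[H]/[N:2]=[C:1](\C)NC(C)(C)[C:4]([CH3:7])=O`, N2 is doubly bonded to C1, and C1 bears a methyl group and a second nitrogen. That nitrogen is joined to a carbon with two methyl groups, which in turn is joined to the ketone carbon C4. The methyl carbon C7 is bonded to C4. In the product `C[C:1]1([CH3:7])[NH:2][C:4](=O)C(C)(C)N1`, the bond N2-C4 forms and a ring of five atoms results. The bond C7-C4 breaks, and the bond C1-C7 forms. The bond C1-N2 drops to a single bond. C4 keeps its oxygen, and C1 in the product bears two methyl groups and two nitrogen atoms. The four reacting atoms, C1, N2, C4 and C7, make a ring of four at the transition state.

The questions to settle are what a methyl shift of this kind costs and how the methyl carbon is placed between its two partners. The forecaster reasoned that a methyl group has neither a lone pair nor a pi system to support a bridged arrangement. It reasoned that charge separation between the nitrogen side and C1 would have to carry the transition state instead. It thought that the two methyl groups on the chain carbon should help bring N2 toward C4, and that the carbonyl oxygen could take up negative charge. The forecaster concluded that nothing would offset the cost of a three-centre methyl bridge combined with ring closure, so that the barrier should exceed that of an ordinary addition. On geometry, the forecaster pictured both partial bonds to C7 as stretched beyond single bonds. It expected the bond to C4 to be the shorter of the two, since it thought that C4 would keep the firmer grip.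

For the height, the calculation gives a barrier in electronic energy at B3LYP-D3/TZVP in the gas phase (above the reactant as the data set optimised it on its own) that comes to 66.9 kcal/mol. On that value: the blind forecast of 58.0 kcal/mol for the barrier in electronic energy at B3LYP-D3/TZVP in the gas phase (above the reactant as the data set optimised it on its own) was 8.9 kcal/mol too low. Between the two sides the calculation finds a -11.8 kcal/mol reaction energy in electronic energy at B3LYP-D3/TZVP in the gas phase (between the molecules of the two sides, each as the data set optimised it on its own). The back reaction has a reverse barrier in electronic energy at B3LYP-D3/TZVP in the gas phase (above the product as the data set optimised it on its own) that comes to 78.6 kcal/mol.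

For the geometry, the calculated saddle point shows 2.45 Å for C1-C7 and 1.52 Å for N2-C4 and 2.29 Å for C7-C4 at the transition state. On the forming carbon-carbon bond: the forecast of 2.20 Å for C1-C7 was 0.25 Å too short. On the breaking one: the forecast of 2.05 Å for C7-C4 was 0.24 Å too short.

How far each bond has changed needs a definition: the charges are IAO charges and the bond orders are of Wiberg's kind, in the IAO basis, at B3LYP-D3(BJ)/def2-SVP on the data set's geometries. On the three bonds that form or break: C1-C7 has made 23% of its change in bond order at the transition state, N2-C4 has made 60% of its change in bond order, and C7-C4 has made 67% of its change in bond order. Of the two bonds to the methyl carbon, C7-C4 is further along than C1-C7 at the transition state. Of the two forming bonds, the bond order of N2-C4 at the transition state, 0.83, is larger than that of C1-C7, 0.22. The methyl carbon itself carries a charge of -0.71 e on C7 at the transition state, next to a charge of 0.42 e on C4. On average, the three forming and breaking bonds have made 50% of their change in bond order on average, and this is a central transition state.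

In short: a barrier of 66.9 kcal/mol in electronic energy at B3LYP-D3/TZVP in the gas phase (above the reactant as the data set optimised it on its own); C1-C7 at 2.45 Å and N2-C4 at 1.52 Å and C7-C4 at 2.29 Å at the transition state.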